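`C[C@@H](O)NC(=O)[C@@H]1CC(C)(C)N(C)c2c1c[c:4](-[c:6]1ccc(Cl)c[cH:3]1)[c:7](-[c:5]1[cH:2]cc(Cl)c[c:10]1[Cl:1])[n:8]2`

On both sides of this step the pyridine ring, the saturated ring fused to it and the amide arm with its hydroxyethyl end stay as drawn, and your question concerns the dichlorophenyl ring on C7: `C[C@@H](O)NC(=O)[C@@H]1CC(C)(C)N(C)c2c1c[c:4](-[c:6]1ccc(Cl)c[cH:3]1)[c:7](-[c:5]1[cH:2]cc(Cl)c[c:10]1[Cl:1])[n:8]2`
No bond forms or breaks: this is the passage of two joined aromatic rings through one plane.
The saturated ring holds a carbon with two methyl groups and a nitrogen with one, and the amide arm leaves from the ring carbon bonded to the pyridine.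
A neural network potential named OrbMol v2 supplied both energies and geometries.
Now read the surroundings of the moving bond, which joins C5 of the dichlorophenyl ring to C7 of the pyridine.
Next to the axis, C4 bears an aryl ring, N8 is bare, C10 bears a chlorine and C2 bears a hydrogen.
The second chlorine of that ring sits at its far end, opposite C5, and the ring on C4 carries its own chlorine at its far end too.
The drawing leaves three questions open.
Which neighbours meet as the ring crosses the pyridine plane, and how far apart do they stay?
Does the ring on C4 stay put meanwhile?
What does the crossing cost?
Going through the plane brings C10 past N8 and C2 past C4.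
The twist about C5-C7 reads 3° in the transition state, against about 65° in the first minimum and about 70° in the second minimum.
The potential mimics ωB97M-V/def2-TZVPD.
Take the contacts at the crossing next.
Where C10 passes N8, the nearest approach is Cl1···N8 at 2.85 Å, and on the edge where C2 faces C4, the closest contact at the saddle point is H2···C6 at 2.15 Å.
At the saddle point the angle C5-C7-C4 comes to 125°; it is 121° in the first minimum and 121° in the second minimum.
C5-C7 is 1.49 Å in the first minimum, 1.51 Å in the transition state and 1.49 Å in the second minimum.
C4-C6 turns as well on the way.
That settles the shape at the three points, and the energies come next.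
Barriers count from the first minimum, as gas-phase electronic energy.
On that scale the crossing carries a 13.6 kcal/mol barrier.
A single starting conformer underlies the barrier.
The end minus the start comes to 0.5 kcal/mol, and the two count as level.
Only this passage was computed, not the one that brings C10 past C4.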